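The triazine ring of `COC(=O)[c:4]1nc[cH:6][n:3][n:7]1` carries a methyl ester group on C4, and C4 has two ring nitrogens as neighbours, N7 and an unlabelled one. C6 stands opposite C4 in the six-membered ring, bears a hydrogen, and has N3 on one side and an unlabelled ring carbon on the other. N3 and N7 are bonded to each other. The alkyne `COCC[C:8]#[CH:9]` ends in C9, which bears one hydrogen, while C8 bears a chain of two methylene groups capped by a methoxy group. The whole step as drawn is `COC(=O)[c:4]1nc[cH:6][n:3][n:7]1.COCC[C:8]#[CH:9]>>COCC[c:8]1[cH:6]cn[c:4](C(=O)OC)[cH:9]1.[N:3]#[N:7]`. As drawn, from left to right, this step is a Diels-Alder reaction of a triazine or pyridazine with an alkyne in which dinitrogen leaves in the same kinetic step. From the saddle point the path followed at this level leads down to the aromatic ring and dinitrogen and passes the bicyclic adduct's geometry without stopping at a minimum. Two bonds form and two break. C4-C9 forms between the ester-bearing ring carbon and the hydrogen-bearing end of the alkyne. C6-C8 forms between the opposite ring carbon and the alkyne carbon with the chain. On the nitrogen side of the ring, C4-N7 breaks and N3-C6 breaks, which frees the pair N3 and N7 from the ring. That pair leaves as `[N:3]#[N:7]`, with N7-N3 as its triple bond. C9-C8, the triple bond of the alkyne, becomes a bond of the new ring. The new ring of `COCC[c:8]1[cH:6]cn[c:4](C(=O)OC)[cH:9]1` is a pyridine in which C9 and C8 stand where N7 and N3 stood. C4 now bears the ester group and is bonded to C9, C9 bears its hydrogen between C4 and C8, and C8 bears the methoxy-ended chain and is bonded to C6. The two barriers are taken from the separated molecules; one level serves throughout, B3LYP-D3(BJ)/def2-SVP, for geometries and harmonic frequencies too; free energies are for ideal gases at 1 atm each, 298.15 K; in this class two molecules meet at the saddle point. From electronic to Gibbs free energy a barrier adds three changes: zero-point energy, thermal enthalpy, and entropy times minus the temperature. In electronic energy the barrier is 19.1 kcal/mol, in free energy 32.8 kcal/mol: this step's correction comes to +13.7 kcal/mol. Two molecules become one unit at the saddle point, so free motion turns into vibration: the entropy term alone comes to +13.4 kcal/mol. In the 296 steps counted for this class the median correction is +14.1 kcal/mol, four in five from +12.9 kcal/mol to +15.4 kcal/mol; this step's correction lies inside that range. An estimate for a further step of the class: its electronic barrier and 14.1 kcal/mol on top, give or take 1.3 kcal/mol; at least four counted steps in five bear that out. On this step the rule predicts 33.2 kcal/mol, the calculation finds 32.8 kcal/mol, 0.4 kcal/mol away, inside the margin.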